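`CC(=O)[CH:5]=[N+:6]=[N-:3].COC(=O)[C:1]#[C:2]C(F)(F)F`

An acetyl group on the diazo carbon C5, a methyl ester on the alkyne carbon C1 and a trifluoromethyl group on the alkyne carbon C2 are the groups at the reacting atoms in `CC(=O)[CH:5]=[N+:6]=[N-:3].COC(=O)[C:1]#[C:2]C(F)(F)F>>COC(=O)[C:1]1=[C:2](C(F)(F)F)[C@H:5](C(C)=O)[N:6]=[N:3]1`. As drawn, from left to right, this step is a 1,3-dipolar cycloaddition of a diazo compound to an alkyne. The left side holds two separate molecules. In the diazo compound, C5, N6 and N3 form a chain joined by two double bonds, with a formal positive charge on N6 and a formal negative charge on N3; C5 also bears one hydrogen. In the alkyne, a triple bond joins C1 and C2, and neither carbon bears a hydrogen. The substituents on these two carbons differ, so the drawing specifies which alkyne carbon meets which end of the diazo chain. Two bonds form: C5-C2 forms between the acetyl-bearing carbon and the carbon with the trifluoromethyl group, and N3-C1 forms between the terminal nitrogen and the carbon with the ester. C5-N6 drops to a single bond, and C2-C1, triple in the alkyne, is drawn double in the product. No drawn bond breaks. The right side is one molecule, with a five-membered ring of three carbons and two adjacent nitrogens, and it carries no formal charges. In this ring C5 is a saturated carbon, drawn with one defined configuration.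

The level is B3LYP-D3(BJ)/def2-SVP in the gas phase, for geometries and harmonic frequencies too; in this class two molecules become one; both reaction energies are differences between the separate, relaxed molecules of the two sides, product side less reactant side. This step's reaction energy is -49.9 kcal/mol in electronic energy and -46.2 kcal/mol with zero-point energy: a correction of +3.7 kcal/mol. Zero-point energy is what vibrations hold even at absolute zero; where two molecules join, part of their translation and rotation turns into new vibrations, which add to the product side's zero-point energy. For the 22,029 computed steps of whatever class in which two molecules become one, the largest with 28 non-hydrogen atoms, the corrections have their median at +4.5 kcal/mol; +3.4 kcal/mol to +5.6 kcal/mol holds four in five; a step of an unknown class can go by this: add 4.5 kcal/mol to its electronic reaction energy, give or take 1.1 kcal/mol. That margin comes from the classes counted, most of them cycloadditions, and holds less often outside them. Set apart as this class, 479 counted steps show a median correction of +4.5 kcal/mol, with +3.7 kcal/mol to +5.4 kcal/mol for four in five; this step lies at the lower end of that range. The finer rule puts the reaction energy with zero-point energy of a further step of the class at its electronic reaction energy plus 4.5 kcal/mol, margin 0.9 kcal/mol, that range's farthest reach from its median; the two margins come from how far the corrections scatter; the error of the level itself is in neither. For this step the count of molecules alone leads to -45.4 kcal/mol, the calculation to -46.2 kcal/mol: a gap of 0.8 kcal/mol, inside the count's margin of 1.1 kcal/mol. By the class's median, -49.9 kcal/mol plus 4.5 kcal/mol, the estimate for this step is -45.4 kcal/mol: a gap of 0.8 kcal/mol to the computed -46.2 kcal/mol, inside the class's margin of 0.9 kcal/mol; here the two rules come equally near.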